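I have one step in front of me: `CC(C)(C)O[C:5]1=[C:10](C(F)(F)F)[O:7][C:3](=[O:6])[C:9]1=[O:8]>>CC(C)(C)O[C:5]([C:10](C(F)(F)F)=[O:7])=[C:9]=[O:8].[C-:3]#[O+:6]`.

The forecaster thought at once of a single motion. Both ring bonds of C3 should part in one concerted event, with one of them running ahead of the other.

I stop and read the drawing for myself. The ring has five atoms: C3, C9, C5, C10 and O7. C3 carries O6 as a carbonyl oxygen. C9 carries O8 the same way. C5 bears the tert-butoxy group. C10 bears the trifluoromethyl group. C5 and C10 share the ring double bond. Two bonds break: O7-C3 and C3-C9. C3 leaves with O6 as carbon monoxide, and C3-O6 rises to a triple bond. C5-C10 drops to a single bond. O7-C10 rises to a double bond, and that is the ketone carbonyl. C9-C5 rises to a double bond, and that is the ketene. The step drawn here, read from left to right, is a loss of carbon monoxide from a furan-2,3-dione to an alpha-oxoketene.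

I go back to what the forecaster thought about the two breaking bonds. The forecaster reasoned that the tert-butoxy group would push electron density into the C5-C10 double bond and toward C9, but was mistaken about C9: in the reactant that donation goes to C10. On the forecaster's premise, that push should help C3-C9 loosen first and should support the growing ketene. The forecaster argued that the trifluoromethyl group would leave C10 electron-poor. O7 should then be reluctant to release C3, and O7-C3 should lag. The forecaster expected C3-C9 to be clearly broken at the transition state and O7-C3 to be only moderately stretched from a normal single bond.

The forecaster reasoned from this picture of an extrusion to one figure for the barrier. The forecaster pictured the saddle point next. One bond would be largely gone and the other only partly gone. The ketene and the ketone would both be unfinished. The product pair was expected to lie moderately uphill. The forecaster concluded that the transition state should sit roughly midway along the path and should be central, with no lean toward the products.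

I turn to the calculation now and take one question at a time. Unless something else is named, an energy here is an electronic energy at ωB97M-V/def2-TZVP on geometries from B3LYP-D3(BJ)/def2-SVP in the gas phase, and a barrier is counted from the reactant at its lowest located minimum.

How high is the climb? On the geometries optimised at B3LYP-D3(BJ)/def2-SVP, the saddle point's and those of the minima on both sides, the barrier in electronic energy above the reactant at its lowest located minimum in the gas phase comes to 29.9 kcal/mol at B3LYP-D3(BJ)/def2-SVP, 28.6 kcal/mol at M06-2X/6-311+G(d,p), 37.1 kcal/mol at PBE0-D3(BJ)/def2-SVP, 30.9 kcal/mol at ωB97X-D/6-311+G(d,p) and 29.9 kcal/mol at ωB97M-V/def2-TZVP. The blind forecast of 33.0 kcal/mol for the barrier in electronic energy above the reactant at its lowest located minimum at ωB97M-V/def2-TZVP//B3LYP-D3(BJ)/def2-SVP in the gas phase lies 3.1 kcal/mol over the calculated value.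

What about the other side of the step? The whole step carries a reaction energy in electronic energy between the separate, relaxed molecules of the two sides at ωB97M-V/def2-TZVP//B3LYP-D3(BJ)/def2-SVP in the gas phase that comes to 17.2 kcal/mol.

Next I take the geometry, one breaking bond at a time, and I begin with the carbon-oxygen bond. The reactant has O7-C3 at 1.38 Å at the reactant end of the path. The saddle point has O7-C3 at 2.17 Å at the transition state. The forecast of 1.72 Å for O7-C3 is 0.45 Å shorter than the calculated value.

Now the carbon-carbon bond. The reactant has C3-C9 at 1.56 Å at the reactant end of the path. The saddle point has C3-C9 at 2.08 Å at the transition state. The forecast of 2.10 Å for C3-C9 is 0.02 Å longer than the calculated value and counts as a hit.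

Lengths alone leave me with one open question: how much bonding remains at the saddle point? The charges are IAO charges and the bond orders are of Wiberg's kind, in the IAO basis, at B3LYP-D3(BJ)/def2-SVP. What has happened to the carbon that leaves? The reactant has C3 with a charge of 0.48 e at the reactant end of the path, and the saddle point has C3 with a charge of 0.28 e at the transition state.

I want the bonds around the ring as well. The saddle point shows O7-C10 with a bond order of 1.63, C9-C5 with a bond order of 1.36 and C5-C10 with a bond order of 1.19. The departing unit shows C3-O6 with a bond order of 2.44.

Last come the two bonds that break, and the question of how far along the path they stand. The saddle point has O7-C3 with a bond order of 0.18 and C3-C9 with a bond order of 0.35. O7-C3 has made 82% of its change in bond order. C3-C9 has made 60% of its change in bond order. The blind forecast that O7-C3 would lag behind C3-C9 does not hold: O7-C3 is ahead. On average the two breaking bonds stand at 71% of their change in bond order. The blind forecast that the transition state would be central does not hold: the saddle point is late.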